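`O=[N+]([O-])c1cccc([N:7]=[N+:2]=[N-:3])c1.C/[CH:6]=[CH:8]\C=O`

An azide chain, N7, N2 and N3, stands on a benzene ring through N7, and that ring bears a nitro group meta to the azide. The alkene has a methyl group on C6 and an aldehyde group on C8, drawn cis to each other across the double bond. The reaction as drawn is `O=[N+]([O-])c1cccc([N:7]=[N+:2]=[N-:3])c1.C/[CH:6]=[CH:8]\C=O>>C[C@H:6]1[N:3]=[N:2][N:7](c2cccc([N+](=O)[O-])c2)[C@H:8]1C=O`.

The step drawn here, read from left to right, is a 1,3-dipolar cycloaddition of an azide to an alkene.

Which bonds change? N7-C8 and N3-C6 form, and a ring of five atoms closes. C8-C6 drops to a single bond, and so does N7-N2.

How high should the barrier be, and how far downhill should the step run? The forecaster reasoned that the nitro group would make the azide a weaker nucleophilic partner for the alkene. It thought the orbital match would be only moderate. It reasoned that the methyl and aldehyde groups in their cis arrangement would add hindrance at the forming bonds. The forecaster expected a somewhat sluggish addition. The forecaster reasoned that pi bonds would be traded for sigma bonds to nitrogen and that the step would run downhill. It expected the nitro group and the lost conjugation between alkene and aldehyde to reduce the driving force.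

What does the calculation say of the barrier? From here on, energies are given in electronic energy at ωB97M-V/def2-TZVP//B3LYP-D3(BJ)/def2-SVP in the gas phase and a barrier is counted from the separated molecules, unless something else is named. The calculation gives an 18.9 kcal/mol barrier in electronic energy above the separated molecules at ωB97M-V/def2-TZVP//B3LYP-D3(BJ)/def2-SVP in the gas phase. The blind forecast of 19.5 kcal/mol for the barrier in electronic energy above the separated molecules at ωB97M-V/def2-TZVP//B3LYP-D3(BJ)/def2-SVP in the gas phase turned out 0.6 kcal/mol too high, which counts as a hit.

What happens when the kind of energy changes? With zero-point energy included, the step has a 20.0 kcal/mol barrier in electronic energy with zero-point energy above the separated molecules at ωB97M-V/def2-TZVP//B3LYP-D3(BJ)/def2-SVP in the gas phase. In enthalpy it shows a 19.5 kcal/mol barrier in enthalpy above the separated molecules at ωB97M-V/def2-TZVP//B3LYP-D3(BJ)/def2-SVP in the gas phase. The free energy of activation is the difference in free energy between the saddle point and its starting point, the quantity that enters a rate expression. The harmonic treatment yields a 32.7 kcal/mol barrier in free energy (harmonic, 1 atm) above the separated molecules at ωB97M-V/def2-TZVP//B3LYP-D3(BJ)/def2-SVP in the gas phase. Low modes after Grimme lead to a 33.8 kcal/mol barrier in free energy (low modes after Grimme, 1 atm) above the separated molecules at ωB97M-V/def2-TZVP//B3LYP-D3(BJ)/def2-SVP in the gas phase. The other standard state brings a 30.8 kcal/mol barrier in free energy (harmonic, 1 M) above the separated molecules at ωB97M-V/def2-TZVP//B3LYP-D3(BJ)/def2-SVP in the gas phase and a 31.9 kcal/mol barrier in free energy (low modes after Grimme, 1 M) above the separated molecules at ωB97M-V/def2-TZVP//B3LYP-D3(BJ)/def2-SVP in the gas phase.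

Where does the count start? The reactant end of the path is a complex of the two partners, a starting point of its own. From that minimum the saddle point comes with a 25.2 kcal/mol barrier in electronic energy above the complex of the two partners at ωB97M-V/def2-TZVP//B3LYP-D3(BJ)/def2-SVP in the gas phase. The free-energy count from there arrives at a 29.0 kcal/mol barrier in free energy (harmonic, 1 atm) above the complex of the two partners at ωB97M-V/def2-TZVP//B3LYP-D3(BJ)/def2-SVP in the gas phase. The distance between the two zeros can also be read at the level used for the geometries. Counted from the complex of the two partners the barrier in electronic energy at B3LYP-D3(BJ)/def2-SVP in the gas phase is 7.3 kcal/mol higher than counted from the separated molecules. One caution: in a basis of this size each partner borrows the other's basis functions once the two are close, which lowers the complex and the transition state by a few kcal/mol against the separated molecules (basis-set superposition).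

Where does the step lead? The path shows a reaction energy of -16.5 kcal/mol in electronic energy between the minima at the two ends of the path at B3LYP-D3(BJ)/def2-SVP in the gas phase. The step has a reaction energy of -22.2 kcal/mol in electronic energy between the minima at the two ends of the path at ωB97M-V/def2-TZVP//B3LYP-D3(BJ)/def2-SVP in the gas phase. The two sides have a reaction energy of -28.8 kcal/mol in electronic energy between the separate, relaxed molecules of the two sides at ωB97M-V/def2-TZVP//B3LYP-D3(BJ)/def2-SVP in the gas phase. The blind forecast of -21.0 kcal/mol for the reaction energy in electronic energy between the separate, relaxed molecules of the two sides at ωB97M-V/def2-TZVP//B3LYP-D3(BJ)/def2-SVP in the gas phase turned out 7.8 kcal/mol too high.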